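The forecaster could see the structures, the bonds that change, the level, the medium and what was asked, and it could see no number of the calculation. The drawing is this: `Fc1ccccc1[CH2:4][OH:5].COC[C:9](C)=[O:7]>>Fc1ccccc1[CH:4]=[O:5].COC[C@@H:9](C)[OH:7]`. The step drawn here, read from left to right, is an uncatalysed transfer of two hydrogens from an alcohol to a carbonyl group. Partner A is `[OH:5][CH2:4]c1ccccc1F`, which bears C4, O5, H5 and H4, and partner B is `COC[C:9](C)=[O:7]`, which bears O7 and C9.

Partner A has a benzene ring with fluorine on the ring carbon next to the one that bears C4. C4 bears O5 and H4, and H5 sits on O5. Partner B is a ketone: C9 carries a methyl group, a methoxymethyl group and a double bond to O7. H4 has to pass from C4 to C9, and H5 has to pass from O5 to O7. Two bonds form, H4-C9 and H5-O7, and two break, H4-C4 and O5-H5. C4-O5 rises to a double bond and C9-O7 drops to a single bond.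

The forecaster reasoned that no metal or acid would be there to polarise the carbonyl, and that H4 would leave a carbon only modestly activated. The forecaster argued that the two hydrogens would have to move in a tightly coupled way through a cyclic arrangement. The forecaster judged that the fluorophenyl group and the methoxymethyl group would not change that difficulty much. The forecaster concluded that the step would be demanding. The forecaster reasoned that the exchange of one carbon-hydrogen bond for another and one oxygen-hydrogen bond for another would be balanced, so the transition state should sit in the middle of the path. The forecaster pictured H4-C9 as stretched well beyond a normal carbon-hydrogen bond. The forecaster expected O5-H5 to be clearly elongated, with H5 still short of complete transfer.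

Now to the calculation. It locates a saddle point with a single imaginary frequency of 1464i cm-1, and the path runs in one stage. For the energies, here the level is ωB97M-V/def2-TZVP//B3LYP-D3(BJ)/def2-SVP in the gas phase, energies are told in electronic energy and a barrier is measured from the complex of the two partners, save where something else is named. How high is the climb from the complex? Keeping the structures of the saddle point and of the minima on both sides as B3LYP-D3(BJ)/def2-SVP gave them, the barrier in electronic energy above the complex of the two partners in the gas phase is 29.8 kcal/mol at B3LYP-D3(BJ)/def2-SVP, 35.1 kcal/mol at M06-2X/6-31G(d), 33.7 kcal/mol at ωB97X-D/6-311+G(d,p), 32.5 kcal/mol at ωB97X-D/def2-SVP and 34.9 kcal/mol at ωB97M-V/def2-TZVP. The blind forecast of 40.0 kcal/mol for the barrier in electronic energy above the complex of the two partners at ωB97M-V/def2-TZVP//B3LYP-D3(BJ)/def2-SVP in the gas phase proved 5.1 kcal/mol too high. Over the whole step comes a reaction energy that comes to 2.2 kcal/mol between the minima at the two ends of the path, in electronic energy at ωB97M-V/def2-TZVP//B3LYP-D3(BJ)/def2-SVP in the gas phase.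

Where does the cost of reaching the saddle point sit? The electronic distortion energy of partner B at B3LYP-D3(BJ)/def2-SVP in the gas phase, 16.1 kcal/mol, is smaller than that of partner A, 46.4 kcal/mol. Against those two costs stands an electronic interaction energy of -45.8 kcal/mol between the two distorted partners at the transition state at B3LYP-D3(BJ)/def2-SVP in the gas phase.

The hydrogen arriving at the ketone carbon is the next thing to look at. The path has H4-C9 measuring 1.11 Å at the product end of the path and H4-C9 measuring 1.34 Å at the transition state. The forecast of 1.40 Å for H4-C9 proved 0.06 Å too long, which counts as a hit. For the hydroxyl hydrogen, the path has O5-H5 measuring 0.98 Å at the reactant end of the path and O5-H5 measuring 1.20 Å at the transition state. The forecast of 1.20 Å for O5-H5 proved exactly right, which counts as a hit. The optimised structure also has H4-C4 measuring 1.33 Å and H5-O7 measuring 1.19 Å.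

Charges and bond orders come next, and by bond order is meant the Wiberg bond order in the IAO basis, by charge the IAO charge, at B3LYP-D3(BJ)/def2-SVP. How much charge passes between the partners? Partner A has given up 0.19 e of charge at the transition state, and partner B has taken up 0.19 e of charge at the transition state. The carbon that gives up H4 shows -0.03 e on C4 at the reactant end of the path and 0.13 e on C4 at the transition state. The ketone carbon shows 0.40 e on C9 at the reactant end of the path and 0.28 e on C9 at the transition state.

And the bonds themselves? The bond order of H4-C9 at the transition state, 0.44, and that of H5-O7, 0.44, are about the same, and the bond order of H4-C4 at the transition state, 0.47, and that of O5-H5, 0.43, are about the same. The two carbon-oxygen bonds stand at a bond order of 1.29 for C4-O5 at the transition state and a bond order of 1.28 for C9-O7. The four forming and breaking bonds have made 50% of their change in bond order on average. That brings up the place of the saddle point on the path. The blind forecast that the transition state would be central holds: the transition state is central.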